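`O=[C:7]([N:8]=[N+:3]=[N-:5])[C:9]1(c2cccc(F)c2)CCC1`

The bonds at stake, C9-N8, C9-C7 and N8-N3, are those of the reaction `O=[C:7]([N:8]=[N+:3]=[N-:5])[C:9]1(c2cccc(F)c2)CCC1>>[N:5]#[N:3].O=[C:7]=[N:8][C:9]1(c2cccc(F)c2)CCC1`. As drawn, from left to right, this step is a Curtius rearrangement.

The left side holds one molecule, an acyl azide. Its carbonyl carbon C7 carries the oxygen by a double bond and has two single bonds, one to N8 and one to C9. The azide chain runs from N8 through N3 to N5, with double bonds along its length, a formal positive charge on N3 and a formal negative charge on N5. The right side holds two separate molecules, both free of formal charges. One is dinitrogen, made up of N3 and N5. The other is an isocyanate, in which C7 stands between the oxygen and N8.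

On the product side C9-N8 is new. C9-C7 breaks, so C9 passes from C7 to N8. N8-N3 breaks as well, and this parts the dinitrogen unit from the organic product. C7-N8 rises to a double bond. N3-N5, drawn double on the left, is drawn triple on the right.

C9 is the migrating carbon, and it carries three carbon neighbours beyond the bond that changes: two methylene carbons and one phenyl carbon. The cyclobutane ring has four carbons. The phenyl ring bears a fluorine meta to its point of attachment.

Electronic energies in the gas phase are used throughout; both levels are run on one set of geometries, from B3LYP-D3(BJ)/def2-SVP; a reaction energy is the difference between the separate, relaxed molecules of the two sides. At B3LYP-D3(BJ)/def2-SVP this step's reaction energy is -43.5 kcal/mol; at ωB97M-V/def2-TZVP it is -52.8 kcal/mol: the reaction energy shifts by -9.3 kcal/mol. Within the class, over 224 counted steps, the median shift is -9.1 kcal/mol and eight of ten fall between -9.6 kcal/mol and -8.6 kcal/mol; among those counted, this step lies inside that span. For a further step of this class, its reaction energy at B3LYP-D3(BJ)/def2-SVP less 9.1 kcal/mol stands for the one at ωB97M-V/def2-TZVP; 0.5 kcal/mol is the margin (how far that span reaches from its median); it is the shift's spread that the margin measures: how near either level comes to the true value is another matter. For this step the rule yields -43.5 kcal/mol less 9.1 kcal/mol, that is -52.6 kcal/mol, where ωB97M-V/def2-TZVP gives -52.8 kcal/mol; the difference, 0.2 kcal/mol, is inside the margin.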